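Start with the drawing: `N#CC[N:9]=[N+:7]=[N-:4].CO[C:2]1=[CH:3]CCC1=O>>CO[C@:2]12C(=O)CC[C@H:3]1[N:4]=[N:7][N:9]2CC#N`. The azide `N#CC[N:9]=[N+:7]=[N-:4]` meets the cyclic ketone `CO[C:2]1=[CH:3]CCC1=O`. In that ring, C2 carries the methoxy group and is joined to the ketone carbon, while C3 is the other end of the ring double bond. N9-C2 forms, N4-C3 forms, and the C2-C3 and N7-N9 double bonds drop to single bonds. The second member is the same reaction with `CN=[N+]=[N-]`.

The one change is the group on N9: cyanomethyl in one member, methyl in the other. That group sits directly on an atom that gains a bond, and the cyano group is attached to N9 through a methylene carbon.

The forecaster reasoned that the cyano group would draw electron density from N9 through the methylene. That loss should lower the azide's donor orbital and weaken its interaction with the acceptor orbital of the enone. Methyl would mildly enrich N9 and support the charge transfer. The forecaster concluded that the methyl member would have the lower barrier. It expected the inductive pull to fade across the methylene and gave the gap a figure.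

The setting, unless another is named: electronic energy, ωB97M-V/def2-TZVP//B3LYP-D3(BJ)/def2-SVP, the gas phase, with a barrier measured from the separated molecules. As to the two barriers, the blind forecast that the methyl member would have the lower barrier does not hold: the barrier in electronic energy above the separated molecules at ωB97M-V/def2-TZVP//B3LYP-D3(BJ)/def2-SVP in the gas phase for the cyanomethyl member, 17.5 kcal/mol, is lower than that for the methyl member, 19.2 kcal/mol. On their spacing, the blind forecast of 2.0 kcal/mol for the gap by which the methyl member would lie below the other, both barriers taken in electronic energy above the separated molecules at ωB97M-V/def2-TZVP//B3LYP-D3(BJ)/def2-SVP in the gas phase, came out 3.7 kcal/mol too large. Side by side, the barrier in electronic energy above the separated molecules at ωB97M-V/def2-TZVP//B3LYP-D3(BJ)/def2-SVP in the gas phase of the cyanomethyl member lies 1.7 kcal/mol below that of the methyl member.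

Now the transition states. By bond order is meant the Wiberg bond order in the IAO basis, by charge the IAO charge, at B3LYP-D3(BJ)/def2-SVP. The change sits on N9. The bond to ask about is N9-C2, beside N4-C3 at the other end of the azide. N4-C3 is further along than N9-C2 at the transition state of the methyl member, and at the transition state of the cyanomethyl member, N4-C3 is further along than N9-C2. On the position along the path, the transition state is early in both members. The two members are about the same in the mean share of their change in bond order that the two forming bonds have made, the charge on N9, the charge on N4 and the charge on C2, all at the transition state.

The two members part at C3: the charge on C3 at the transition state of the methyl member, -0.13 e, is more positive than that at the transition state of the cyanomethyl member, -0.17 e. How evenly do the two new bonds form? The calculation shows a synchronicity of 0.65 at the transition state of the methyl member beside a synchronicity of 0.70 at the transition state of the cyanomethyl member.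

Then comes the end of the step, the new ring closed: the reaction energy in electronic energy between the separate, relaxed molecules of the two sides at ωB97M-V/def2-TZVP//B3LYP-D3(BJ)/def2-SVP in the gas phase for the methyl member, -25.9 kcal/mol, is higher than that for the cyanomethyl member, -29.2 kcal/mol. One more look at the two barriers: the barrier in electronic energy above the separated molecules at B3LYP-D3(BJ)/def2-SVP in the gas phase for the methyl member, 11.1 kcal/mol, and that for the cyanomethyl member, 10.2 kcal/mol, are about the same.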